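What could the forecaster see? It could see the two structures and the bonds that change, and it could see no number of any calculation. The step as drawn is `COC(=O)[CH:7]=[N+:1]=[N-:9].CS[C:4]#[C:6]C>>COC(=O)[C@@H:7]1[N:1]=[N:9][C:6](C)=[C:4]1SC`.

As drawn, from left to right, this step is a 1,3-dipolar cycloaddition of a diazo compound to an alkyne.

Partner A is `COC(=O)[CH:7]=[N+:1]=[N-:9]`, which bears N1, C7 and N9, and partner B is `C[C:6]#[C:4]SC`, which bears C4 and C6.

What do the drawings themselves say? C7 carries the ester group and one hydrogen. It is double bonded to N1, and N1 is double bonded to the terminal N9. The triple bond of the other molecule joins C4, which bears a sulfur atom with its methyl group, to C6, which bears a methyl group. Two bonds form, C7-C4 and N9-C6. C7-N1 drops to a single bond, and C4-C6 drops to a double bond. The product holds a five-membered ring.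

What might someone make of these structures with no computer at hand? The forecaster reasoned that the ester group would lower the frontier orbitals of the diazo unit, yet C7 should remain its most nucleophilic atom. It reasoned that the sulfur lone pair would push density through the triple bond onto C6, and that C4 would be left comparatively poor in electrons. The forecaster concluded that attack of C7 on C4 should match this bias, and that N9 closing onto C6 should complete the ring. The forecaster expected C7-C4 to run well ahead of N9-C6, with the shorter distance at the transition state on the carbon side. The forecaster judged that both forming bonds should still be long at the transition state, and that the triple bond should be only slightly bent. The transition state should therefore sit early on the path. The forecaster argued from the stabilised diazo ester and the polarised alkyne toward one figure for the barrier.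

Now the calculation, and the saddle point that it locates, with a single imaginary frequency of 450i cm-1. The path has a single stage.

How far apart are the reacting atoms at that point? On the carbon side the optimised structure has a C7-C4 distance of 2.27 Å at the transition state. The forecast of 2.20 Å for C7-C4 turned out 0.07 Å too short, which counts as a hit. On the nitrogen side it has an N9-C6 distance of 2.21 Å. The forecast of 2.55 Å for N9-C6 turned out 0.34 Å too long. For comparison, the finished ring has a C7-C4 distance of 1.49 Å at the product end of the path and an N9-C6 distance of 1.43 Å.

The next question needs a measure of bonding, and charges are IAO charges and bond orders are Wiberg bond orders in the IAO basis, at B3LYP-D3(BJ)/def2-SVP. How far have the new bonds come? The bond order of C7-C4 at the transition state, 0.29, and that of N9-C6, 0.29, are about the same. C7-C4 has covered 29% of the way to its product bond order at the transition state, and N9-C6 has covered 27% of the way to its product bond order. The two forming bonds have made 28% of their change in bond order on average. The bonds that the partners bring with them stand at a bond order of 1.26 for C7-N1, a bond order of 2.40 for C4-C6 and a bond order of 2.30 for N1-N9. The blind forecast that the transition state would be early holds: the saddle point is early.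

And how do the two new bonds compare in step with one another? The computed structure carries a synchronicity of 0.96 at the transition state, and at the transition state, C7-C4 and N9-C6 are about equally far along. The motion across the saddle point tells the same kind of thing in its own measure: C7-C4 makes up 54% of the stretching of the two forming bonds in the imaginary mode, and N9-C6 makes up 46% of the stretching of the two forming bonds in the imaginary mode. The two bonds are closer in step than forecast, and the guess of a shorter distance on the carbon side does not hold.

Which pair of frontier orbitals lies closer across the two partners? The gap from the HOMO of partner A to the LUMO of partner B at B3LYP-D3(BJ)/def2-SVP, 7.0 eV, is larger than the gap from the HOMO of partner B to the LUMO of partner A at B3LYP-D3(BJ)/def2-SVP, 3.8 eV. What happens to the charge on each partner? Partner A has given up 0.06 e of charge at the transition state, and partner B has taken up 0.06 e of charge at the transition state.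

Energies come next, and what follows is electronic energy at ωB97M-V/def2-TZVP on geometries from B3LYP-D3(BJ)/def2-SVP in the gas phase, with each barrier counted from the separated molecules, wherever nothing else is named. What does it cost to bend the partners into the geometry of the saddle point? The electronic distortion energy of partner A at B3LYP-D3(BJ)/def2-SVP in the gas phase, 20.5 kcal/mol, is larger than that of partner B, 12.0 kcal/mol. Against those costs stands an electronic interaction energy of -17.3 kcal/mol between the two distorted partners at the transition state at B3LYP-D3(BJ)/def2-SVP in the gas phase.

What does the whole step come to, from one side of the arrow to the other? The calculation arrives at a reaction energy of -49.2 kcal/mol between the separate, relaxed molecules of the two sides, in electronic energy at ωB97M-V/def2-TZVP//B3LYP-D3(BJ)/def2-SVP in the gas phase.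

That leaves the climb itself. How high is it? With the saddle point and the minima on both sides kept as optimised at B3LYP-D3(BJ)/def2-SVP, the barrier in electronic energy above the separated molecules in the gas phase comes to 15.3 kcal/mol at B3LYP-D3(BJ)/def2-SVP, 19.7 kcal/mol at M06-2X/6-311+G(d,p), 21.2 kcal/mol at ωB97X-D/6-311+G(d,p), 19.8 kcal/mol at ωB97X-D/def2-SVP and 20.0 kcal/mol at ωB97M-V/def2-TZVP. The blind forecast of 17.0 kcal/mol for the barrier in electronic energy above the separated molecules at ωB97M-V/def2-TZVP//B3LYP-D3(BJ)/def2-SVP in the gas phase turned out 3.0 kcal/mol too low.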